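On seeing `CS[C:9](=[S:3])[O:4][CH2:6][CH2:5]c1ccoc1>>CS[C:9]([SH:3])=[O:4].c1cc([CH:5]=[CH2:6])co1`, the forecaster thought of one cyclic motion with no charged intermediates. As drawn, from left to right, this step is a Chugaev elimination.

The drawing fixes the atoms involved. C9 carries the methylthio group, is doubly bonded to S3 and singly bonded to O4. O4 is joined to C6, and C6 to C5, which bears the furan ring and H5. From left to right, H5-S3 forms, H5-C5 breaks and C6-O4 breaks, while C5-C6 rises to a double bond, O4-C9 rises to a double bond and C9-S3 drops to a single bond.

The forecaster expected S3, C9, O4, C6, C5 and H5 to form a ring of six atoms in the transition state. The forecaster reasoned that the barrier would reflect the cost of partly breaking a carbon-hydrogen bond and a carbon-oxygen single bond while a sulfur-hydrogen bond and a carbon-carbon pi bond were forming. The furan ring should conjugate with the developing double bond and should stabilise the transition state a little. The forecaster thought that the same ring would make H5 somewhat more acidic and would favour the transfer. The methylthio group was thought to make S3 a soft and effective acceptor of hydrogen and to support the carbon-oxygen double bond developing at O4. The forecaster judged that these effects would lower the barrier by a moderate amount.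

For the geometry, the forecaster expected a fairly synchronous transfer with the hydrogen already well on its way. H5-C5 should be stretched substantially. The forecaster reasoned that H5-S3 would still be long since sulfur-hydrogen bonds are long to begin with. The forecaster argued that the large carbon-hydrogen stretch and the conjugating ring would push the transition state slightly past the midpoint. The forecaster concluded that the roughly balanced bond changes would make it central.

The calculation's account opens with the energy. Unless something else is named, an energy here is an electronic energy at ωB97M-V/def2-TZVP on geometries from B3LYP-D3(BJ)/def2-SVP in the gas phase, and a barrier is counted from the reactant at its lowest located minimum. The barrier in electronic energy above the reactant at its lowest located minimum in the gas phase, always with the saddle point and the minima on both sides as optimised at B3LYP-D3(BJ)/def2-SVP, comes to 38.9 kcal/mol at B3LYP-D3(BJ)/def2-SVP, 40.6 kcal/mol at B3LYP/6-31G(d), 37.1 kcal/mol at B3LYP-D3(BJ)/def2-TZVP, 41.3 kcal/mol at PBE0-D3(BJ)/def2-SVP and 44.4 kcal/mol at ωB97M-V/def2-TZVP. The blind forecast of 35.0 kcal/mol for the barrier in electronic energy above the reactant at its lowest located minimum at ωB97M-V/def2-TZVP//B3LYP-D3(BJ)/def2-SVP in the gas phase was 9.4 kcal/mol too low. Over the whole step the calculation has a reaction energy of 10.8 kcal/mol in electronic energy between the separate, relaxed molecules of the two sides at ωB97M-V/def2-TZVP//B3LYP-D3(BJ)/def2-SVP in the gas phase. Going from the gas phase to a conductor-like polarizable continuum model of acetonitrile at B3LYP-D3(BJ)/def2-SVP, in electronic energy, lowers the barrier, counted from the reactant at its lowest located minimum, by 1.7 kcal/mol. In the same way, going from the gas phase to a conductor-like polarizable continuum model of toluene at B3LYP-D3(BJ)/def2-SVP, in electronic energy, moves the barrier, counted from the reactant at its lowest located minimum, by 0.9 kcal/mol, which counts as about the same.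

The geometry now takes over from the energies. H5-C5 is the bond the hydrogen leaves, with H5-C5 measuring 1.10 Å at the reactant end of the path and H5-C5 measuring 1.27 Å at the transition state. The forecast of 1.40 Å for H5-C5 was 0.13 Å too long. H5-S3 is the bond the hydrogen enters, with H5-S3 measuring 1.36 Å at the product end of the path and H5-S3 measuring 1.78 Å at the transition state. The forecast of 1.68 Å for H5-S3 was 0.10 Å too short, which counts as a hit. The carbon-oxygen bond on the far side of the ring has C6-O4 measuring 1.44 Å at the reactant end of the path and C6-O4 measuring 2.03 Å at the transition state. The optimised structure also has an angle H5-C5-C6-O4 of 21° at the transition state.

Bond orders give the electronic side of the same structure. Bond orders are Wiberg bond orders in the IAO basis and charges are IAO charges, at B3LYP-D3(BJ)/def2-SVP. The three drawn changes appear as H5-S3 with a bond order of 0.35 at the transition state, H5-C5 with a bond order of 0.54 and C6-O4 with a bond order of 0.34. The bond order of C6-O4 at the transition state, 0.34, is smaller than that of H5-C5, 0.54. Elsewhere in the ring the calculation has C5-C6 with a bond order of 1.33 at the transition state, O4-C9 with a bond order of 1.51 and C9-S3 with a bond order of 1.30. At the ester oxygen the charge appears as -0.30 e on O4 at the reactant end of the path and -0.41 e on O4 at the transition state. At the sulfur end of the ring the corresponding entries are -0.19 e on S3 at the reactant end of the path and -0.16 e on S3 at the transition state.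

How much of each change has been made by the saddle point? H5-S3 has made 36% of its change in bond order, H5-C5 has made 42% of its change in bond order and C6-O4 has made 62% of its change in bond order. At the transition state, H5-S3 is less advanced than C6-O4, and at the transition state, H5-C5 is less advanced than C6-O4. The three forming and breaking bonds have made 47% of their change in bond order on average at the transition state, and the structure has a synchronicity of 0.83 at the transition state. Along the path the bonds change in one stage. The blind forecast that the transition state would be central holds: this is a central transition state.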